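`CC(=O)[CH:4]=[N+:9]=[N-:6].C[C:8](C1CC1)=[CH2:5]`

Two new bonds have to be made here: C4-C5 forms and N6-C8 forms. Nothing is broken outright. C4 is the carbon of `CC(=O)[CH:4]=[N+:9]=[N-:6]` that carries the acetyl group, and N6 is the terminal nitrogen of the same molecule, with N9 standing between them. C5 is the methylene end of `C[C:8](C1CC1)=[CH2:5]`, and C8 is the alkene carbon that bears both the methyl group and the cyclopropyl ring. As drawn, C5-C8 drops to a single bond, and C4-N9 drops to a single bond as well. The product is `CC(=O)[C@H:4]1[N:9]=[N:6][C@@:8](C)(C2CC2)[CH2:5]1`, in which C8 has become a carbon with four different neighbours and C4 keeps its hydrogen and its acetyl group.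

At the saddle point the reacting atoms C4, N9, N6, C8 and C5 form a ring of five atoms, and the carbonyl of the acetyl group is s-trans to the C4-N9 bond. The saddle point and the minima on both sides were optimised at B3LYP-D3(BJ)/def2-SVP in the gas phase. Every other level is a single point on those structures.

What does a bench chemist want from this? How high is the climb from the two free molecules to the saddle point, and how does that number depend on the level named beside it? What does ring closure give back?

A word on conventions: energies are given in electronic energy at B3LYP-D3(BJ)/def2-SVP in the gas phase, unless something else is named, and a barrier is counted from the separated molecules. For the climb, the optimisation level yields a barrier of 14.9 kcal/mol in electronic energy above the separated molecules at B3LYP-D3(BJ)/def2-SVP in the gas phase. The ring closure comes with a -28.7 kcal/mol reaction energy in electronic energy between the separate, relaxed molecules of the two sides at B3LYP-D3(BJ)/def2-SVP in the gas phase.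

Next comes the level without the dispersion term and with another basis set. The single points there give a barrier of 22.6 kcal/mol in electronic energy above the separated molecules at B3LYP/6-31G(d)//B3LYP-D3(BJ)/def2-SVP in the gas phase. As a difference, set against B3LYP-D3(BJ)/def2-SVP, B3LYP/6-31G(d)//B3LYP-D3(BJ)/def2-SVP raises the barrier, counted from the separated molecules, by 7.7 kcal/mol, both in electronic energy in the gas phase. The product side shows a -23.5 kcal/mol reaction energy in electronic energy between the separate, relaxed molecules of the two sides at B3LYP/6-31G(d)//B3LYP-D3(BJ)/def2-SVP in the gas phase.

The third level changes functional and basis set alike. The saddle point now stands at a barrier of 18.5 kcal/mol in electronic energy above the separated molecules at ωB97X-D/6-311+G(d,p)//B3LYP-D3(BJ)/def2-SVP in the gas phase. For the ring closure the calculation finds a -34.3 kcal/mol reaction energy in electronic energy between the separate, relaxed molecules of the two sides at ωB97X-D/6-311+G(d,p)//B3LYP-D3(BJ)/def2-SVP in the gas phase. As for the barrier, set against B3LYP-D3(BJ)/def2-SVP, ωB97X-D/6-311+G(d,p)//B3LYP-D3(BJ)/def2-SVP raises the barrier, counted from the separated molecules, by 3.6 kcal/mol, both in electronic energy in the gas phase.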